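The question is what barrier this step has at each level of theory, and by how much each single point differs from the level of the geometry.

The bonds change in a ring of six reacting atoms at the saddle point of `CC(C)(C)[C@H:9]([O:3][C:5](C)=[O:8])[CH2:1][N+](=O)[O-]>>C[C:5]([OH:8])=[O:3].CC(C)(C)/[CH:9]=[CH:1]/[N+](=O)[O-]`, and that ring runs H1, C1, C9, O3, C5, O8. The step drawn here, read from left to right, is an ester pyrolysis (syn elimination of an acid from a carboxylic or carbonic ester). In the reactant, C9 carries the tert-butyl group and the ester oxygen O3, and its neighbour C1 carries the nitro group and H1. O8 is the carbonyl oxygen on C5. H1-O8 forms, H1-C1 breaks and C9-O3 breaks. C1-C9 rises to a double bond, O3-C5 rises to a double bond, and C5-O8 drops to a single bond. The two products are the acid, with the former H1 on O8, and the nitroalkene, with its double bond between C9 and C1.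

The saddle point and the minima on both sides were optimised at B3LYP-D3(BJ)/def2-SVP; each other level in this answer is a single point on those geometries. How high is the barrier at each level? What reaction energy belongs to each? How far does each single point stand from the geometry's own level?

Here the level is B3LYP-D3(BJ)/def2-SVP in the gas phase, energies are told in electronic energy and a barrier is measured from the reactant at its lowest located minimum, save where something else is named. For the optimised structures, the calculation finds a barrier that comes to 36.7 kcal/mol above the reactant at its lowest located minimum, in electronic energy at B3LYP-D3(BJ)/def2-SVP in the gas phase. The single point with a different basis set gives a barrier that comes to 39.4 kcal/mol above the reactant at its lowest located minimum, in electronic energy at B3LYP-D3(BJ)/6-31G(d)//B3LYP-D3(BJ)/def2-SVP in the gas phase. The remaining single point brings a barrier that comes to 41.0 kcal/mol above the reactant at its lowest located minimum, in electronic energy at M06-2X/def2-TZVP//B3LYP-D3(BJ)/def2-SVP in the gas phase.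

Now the reaction energies. The step has an 18.9 kcal/mol reaction energy between the separate, relaxed molecules of the two sides, in electronic energy at B3LYP-D3(BJ)/def2-SVP in the gas phase. The single point with a different basis set gives a 21.0 kcal/mol reaction energy between the separate, relaxed molecules of the two sides, in electronic energy at B3LYP-D3(BJ)/6-31G(d)//B3LYP-D3(BJ)/def2-SVP in the gas phase. The remaining single point brings a 16.2 kcal/mol reaction energy between the separate, relaxed molecules of the two sides, in electronic energy at M06-2X/def2-TZVP//B3LYP-D3(BJ)/def2-SVP in the gas phase.

The shifts in the barrier come in the same order. For the change of basis set, set against B3LYP-D3(BJ)/def2-SVP, B3LYP-D3(BJ)/6-31G(d)//B3LYP-D3(BJ)/def2-SVP raises the barrier, counted from the reactant at its lowest located minimum, by 2.7 kcal/mol; both barriers are in electronic energy in the gas phase. For the remaining single point, set against B3LYP-D3(BJ)/def2-SVP, M06-2X/def2-TZVP//B3LYP-D3(BJ)/def2-SVP raises the barrier, counted from the reactant at its lowest located minimum, by 4.3 kcal/mol; both barriers are in electronic energy in the gas phase.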